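`C#[C:4][C:3](=C)C[CH:8]=[C:9](N)[NH2:1]`

Let us write down the bonds that have to be made and broken. C3-C8 forms, and so does C4-H1. N1-H1 breaks, and so does C3-C4. That gives two bonds made and two bonds lost, and we want to see them in the drawn molecule.

The reactant is `C#CC(=C)CC=C(N)N`, and with the labels on it reads `C#[C:4][C:3](=C)C[CH:8]=[C:9](N)[NH2:1]`. C3 is the carbon that carries the terminal methylene group and the ethynyl group; C4 is the ethynyl carbon attached to it. One saturated carbon separates C3 from C8. C8 is doubly bonded to C9, and C9 carries two amino groups, one of which is N1 with the hydrogen H1. On the product side we draw `[H]/[N:1]=[C:9](\N)[CH:8]1C[C:3]1=C` and `C#[CH:4]`. In the product that keeps the nitrogen atoms, C8, the saturated carbon and C3 make a ring of three atoms, and the methylene group still hangs on C3. The ethynyl group has left with the former H1 on C4. In the drawing C9-N1 rises to a double bond and C9-C8 drops to a single bond.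

Now we trace the reacting atoms round: N1, H1, C4, C3, C8, C9 and back to N1. At the transition state these atoms form a ring of six.

What do we want to know? Where on the path does the transition state lie? How high is it? Do the four bonds change as one event, or one after another? And which of them sets off?

We need conventions on the board. On bonding, bond orders are Wiberg bond orders in the IAO basis and charges are IAO charges. On energies, barriers are counted from the minimum at the reactant end of the path; unless something else is named they are given in electronic energy, in the gas phase, at B3LYP-D3(BJ)/def2-SVP.

We start at the reactant end and look at two gaps, from C3 to C8 and from C4 to H1, alongside the two bonds that are still drawn. In the calculation, 2% into the stretch of the path in which the bonds change, the electronic energy at B3LYP-D3(BJ)/def2-SVP in the gas phase stands at 32.5 kcal/mol above the minimum at the reactant end of the path; C4-H1 is 2.11 Å long (bond order 0.03), C3-C8 is 2.04 Å long (0.16), N1-H1 is 1.02 Å long (0.87), C3-C4 is 1.43 Å long (1.10).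

Next we ask for the sequence, beginning with the two bonds that meet at C3. The computed path says that along the path C3-C8 changes before C3-C4. For the ring closure against the arrival of hydrogen at C4, along the path C3-C8 changes before C4-H1. As for the overall form, the path runs in one stage.

Then the location of the top. Here the transition state lies at 60% of the stretch of the path in which the bonds change. For its height the calculation finds a barrier of 83.8 kcal/mol in electronic energy above the minimum at the reactant end of the path at B3LYP-D3(BJ)/def2-SVP in the gas phase. Right beside it we put the single-point result on the same geometry, a barrier of 88.8 kcal/mol in electronic energy above the minimum at the reactant end of the path at ωB97M-V/def2-TZVP//B3LYP-D3(BJ)/def2-SVP in the gas phase.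

What remains is the product end. There we look at the same four contacts again: the ring bond at C3, the distance of C4 from C3, and H1 between its two partners. At that end of the computed path, 99% into the stretch of the path in which the bonds change, the electronic energy at B3LYP-D3(BJ)/def2-SVP in the gas phase stands at 55.2 kcal/mol above the minimum at the reactant end of the path; C4-H1 is 1.10 Å long (bond order 0.81), C3-C8 is 1.49 Å long (0.96), N1-H1 is 1.64 Å long (0.12), C3-C4 is 2.49 Å long (0.04).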